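In the reaction as drawn, `CC1(C)[CH:6]=[CH:4][CH:9]=[CH:7]1.C1CC1[C:8](C1CC1)=[S:3]>>CC1(C)[C@H:6]2[CH:4]=[CH:9][C@@H:7]1[S:3][C:8]2(C1CC1)C1CC1`, two cyclopropyl rings sit on the thiocarbonyl carbon C8, and a ring carbon bearing two methyl groups stands next to both C6 and C7. The step drawn here, read from left to right, is a hetero-Diels-Alder reaction of a diene with a thiocarbonyl compound. The diene partner is a five-membered carbon ring. Its four other ring atoms, C6, C4, C9 and C7, each bear one hydrogen and form an unbroken chain, with double bonds at C6-C4 and C9-C7 and a single bond at C4-C9. The ends of this chain are C6 and C7. The second molecule is a thioketone, in which C8 is doubly bonded to the sulfur atom S3 and carries no hydrogen. Two bonds form in the step: C6-C8 joins one diene end to the thiocarbonyl carbon, and C7-S3 joins the opposite end to sulfur. C8-S3 drops to a single bond. C6-C4 and C9-C7 each drop to a single bond, and C4-C9 rises to a double bond. The product is bicyclic, and its new six-membered ring runs through C6, C4, C9, C7, S3 and C8, with the dimethyl carbon bridging C6 and C7. In that ring, C8 bears sulfur, C6 and both cyclopropyl rings, while S3 links C8 to C7.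
Geometries from B3LYP-D3(BJ)/def2-SVP; on them electronic energies in the gas phase, barriers from the separated molecules. This step's barrier is 18.6 kcal/mol at M06-2X/def2-TZVP and 17.8 kcal/mol at ωB97M-V/def2-TZVP: it moves by -0.8 kcal/mol. In its class the 148 steps computed alike have a median move of +0.6 kcal/mol; eight of ten are found in the span from -0.5 kcal/mol to +1.2 kcal/mol: this step lies under the lower end of that span. The steps scatter around the class's median move, +0.6 kcal/mol, by more than its size, so mind the allowance first; the class's median added to the barrier at M06-2X/def2-TZVP estimates the barrier at ωB97M-V/def2-TZVP for a next step computed alike, 1.1 kcal/mol being the allowance: the sum lay that near in eight of ten or more of the steps counted. By themselves this step's two barriers differ by 0.8 kcal/mol; with the median added the sum reads 19.2 kcal/mol and misses by 1.4 kcal/mol: outside the allowance; here the barrier at M06-2X/def2-TZVP taken as it is lies nearer than the sum. This step belongs to the 148 steps counted.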